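Which groups sit on or next to the reacting atoms of `Clc1ccccc1[N:5]=[N+:2]=[N-:4].C[C:6]#[C:3]Br>>C[c:6]1[n:4][n:2][n:5](-c2ccccc2Cl)[c:3]1Br`?

As drawn, from left to right, this step is a 1,3-dipolar cycloaddition of an azide to an alkyne.

What does the azide carry along its nitrogens? Its three nitrogens form an unbranched chain, N5, N2, N4, joined by double bonds as drawn. N5 bears a benzene ring, and the ring carbon next to the one holding N5 bears chlorine. N2 carries the formal positive charge and N4 the formal negative charge. N4 is the open end of the chain and bears no further group.

What does the alkyne carry? C3 and C6 are joined by the triple bond. C3 bears bromine and C6 bears a methyl group. Each carbon of the triple bond has one substituent, and neither carries hydrogen.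

Which atoms pair up? Two bonds form, N5-C3 and N4-C6. The substituted end of the nitrogen chain meets the bromine-bearing carbon, and its open end meets the methyl-bearing carbon. N2, the middle nitrogen, gains no new partner.

What else is different between the two sides? C3-C6, a triple bond in the alkyne, is drawn as a ring bond in the product. Neither bromine nor chlorine leaves: every atom of the two molecules reappears in the one product.

What is new in the product? A five-membered ring of three nitrogens and two carbons, closed by the two new bonds. Bromine on C3 now stands next to N5, which holds the chlorophenyl group, and the methyl group on C6 stands next to N4. The formal charges of the azide are gone.

Both barriers count from the separated molecules, at B3LYP-D3(BJ)/def2-SVP, with geometries and harmonic frequencies of that level, as ideal gases at 298.15 K and 1 atm each; in this class two molecules meet at the saddle point. From electronic to Gibbs free energy a barrier adds three changes: zero-point energy, thermal enthalpy, and entropy times minus the temperature. A correction of +12.4 kcal/mol leads from 14.0 kcal/mol in electronic energy to 26.4 kcal/mol in free energy. Two molecules become one unit at the saddle point, so free motion turns into vibration: the entropy term alone comes to +12.1 kcal/mol. 132 reactions of the class are counted: their median correction is +12.4 kcal/mol, and four of five run from +11.5 kcal/mol to +14.1 kcal/mol; here it lies inside that range. A margin of 1.7 kcal/mol around the electronic barrier plus 12.4 kcal/mol took in at least four in five of these reactions: keep it for a further reaction. For this reaction the sum is 26.4 kcal/mol, the computed barrier 26.4 kcal/mol: a gap of 0.0 kcal/mol, inside the margin.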